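The forecaster could see the two drawn molecules, the list of bonds that change, the method and the medium. No energy, length or bond order from the calculation was before it.

What do the drawings show? Partner A is `[NH2+:5]=[C-:6]C(=O)O`, which bears N5, C6 and H5, and partner B is `C[C:9]#[N:3]`, which bears N3 and C9. The whole step is `C[C:9]#[N:3].O=C(O)[C-:6]=[NH2+:5]>>[H]/[N:5]=[C:6](C(=O)O)/[C:9](C)=[N:3]\[H]`. In partner A the formal negative charge stands on C6, between the carboxyl group and the positively charged N5, which bears H5. In partner B a methyl group sits on the nitrile carbon C9. C6-C9 forms, N3-H5 forms and N5-H5 breaks, and the product is a neutral molecule with two imine groups side by side.

How high would the barrier be? The forecaster reasoned that C6 would be a stabilised nucleophile and not a bare carbanion. It reasoned that the nitrile would be a reluctant partner for attack at C9. The cyclic arrangement was expected to force an awkward angle on the moving proton, and both points should push the barrier up. Against this the forecaster argued that the charged reactant should lie high in energy, so that a strong release of energy would pull the barrier down again.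

What would the saddle point look like? The forecaster pictured the carbon-carbon bond as partly made and the proton as roughly midway in flight. With both events partial, it reasoned that the transition state should be central between the two ends of the path.

Now the computed geometry. The reacting atoms form a ring of five atoms at the transition state, and the path runs in one stage. The optimised saddle point has C6-C9 at 1.96 Å at the transition state, on the way to C6-C9 at 1.52 Å at the product end of the path. The blind forecast of 2.05 Å for C6-C9 at the transition state is 0.09 Å longer than the calculated value and counts as a hit.

Where is the proton? It starts with N5-H5 at 1.03 Å at the reactant end of the path, and the saddle point shows N5-H5 at 1.15 Å at the transition state. On this length, the forecast of 1.25 Å for N5-H5 is 0.10 Å longer than the calculated value and counts as a hit. On its two nitrogen contacts, N5-H5 at the transition state, 1.15 Å, is shorter than N3-H5, 1.53 Å. The proton thus lies nearer to N5 than in the forecaster's picture of it as roughly midway in flight.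

What does the climb cost? For all energies, the level is ωB97M-V/def2-TZVP//B3LYP-D3(BJ)/def2-SVP in the gas phase and the energies are given in electronic energy, unless something else is named; a barrier is counted from the complex of the two partners. Across the three methods, on the geometries optimised at B3LYP-D3(BJ)/def2-SVP, the saddle point's and those of the minima on both sides, the barrier in electronic energy above the complex of the two partners in the gas phase comes to 11.2 kcal/mol at B3LYP-D3(BJ)/def2-SVP, 16.9 kcal/mol at M06-2X/def2-TZVP and 17.5 kcal/mol at ωB97M-V/def2-TZVP. Regarding that last value, the blind forecast of 22.0 kcal/mol for the barrier in electronic energy above the complex of the two partners at ωB97M-V/def2-TZVP//B3LYP-D3(BJ)/def2-SVP in the gas phase lies 4.5 kcal/mol over the calculated value. The calculation also yields a reaction energy of -27.2 kcal/mol in electronic energy between the minima at the two ends of the path at ωB97M-V/def2-TZVP//B3LYP-D3(BJ)/def2-SVP in the gas phase.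

How far have the bonds come at the top? In what comes next, charges are IAO charges and bond orders are Wiberg bond orders in the IAO basis, at B3LYP-D3(BJ)/def2-SVP. Bond by bond, C6-C9 stands at 46% of its change in bond order at the transition state, N3-H5 stands at 26% of its change in bond order and N5-H5 stands at 28% of its change in bond order. Over all three, the three forming and breaking bonds have made 33% of their change in bond order on average. As to the place of the saddle point on the path, the blind forecast that the transition state would be central does not hold: the transition state is early.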